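Two bonds have to be made in `[CH2:6]=[N+:5]=[N-:2].COC(=O)O[C:9]1=[CH:3]CCCC1>>COC(=O)O[C@:9]12CCCC[C@H:3]1[N:2]=[N:5][CH2:6]2`: C6-C9 and N2-C3. Among the bonds drawn double, C6-N5 drops to a single bond and C9-C3 drops to a single bond. C6 is the methylene end of the diazo compound and N2 is its terminal nitrogen. C9 is the ring carbon that carries the carbonate oxygen, and C3 is its neighbour with one hydrogen. In `COC(=O)O[C@]12CCCC[C@H]1N=NC2` the six-membered carbon ring is fused to a new five-membered ring that holds both nitrogens.

The step drawn here, read from left to right, is a 1,3-dipolar cycloaddition of a diazo compound to an alkene.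

Note on geometries: the saddle point and the minima on both sides were optimised at B3LYP-D3(BJ)/def2-SVP, and every other level is a single point on those structures. How high is the saddle point above the two reactants? How far apart do the numbers stand from level to level, for the barrier and for the reaction energy?

The level is B3LYP-D3(BJ)/def2-SVP in the gas phase, the energies are given in electronic energy and a barrier is counted from the separated molecules, unless something else is named. The calculation gives a 16.4 kcal/mol barrier at B3LYP-D3(BJ)/def2-SVP in the gas phase, in electronic energy, above the separated molecules. Reactants and product stand apart by a reaction energy of -32.6 kcal/mol at B3LYP-D3(BJ)/def2-SVP in the gas phase, in electronic energy, between the separate, relaxed molecules of the two sides. That pair is my reference for everything below.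

Now the single points, level by level. Start with a 24.3 kcal/mol barrier at B3LYP/def2-SVP//B3LYP-D3(BJ)/def2-SVP in the gas phase, in electronic energy, above the separated molecules. Its companion for the whole step is a reaction energy of -24.7 kcal/mol at B3LYP/def2-SVP//B3LYP-D3(BJ)/def2-SVP in the gas phase, in electronic energy, between the separate, relaxed molecules of the two sides. Against the reference, going from B3LYP-D3(BJ)/def2-SVP to B3LYP/def2-SVP//B3LYP-D3(BJ)/def2-SVP, in electronic energy in the gas phase, raises the barrier, counted from the separated molecules, by 7.9 kcal/mol.

The next single point brings a 16.0 kcal/mol barrier at PBE0-D3(BJ)/def2-SVP//B3LYP-D3(BJ)/def2-SVP in the gas phase, in electronic energy, above the separated molecules. The two sides of the step then stand at a reaction energy of -40.3 kcal/mol at PBE0-D3(BJ)/def2-SVP//B3LYP-D3(BJ)/def2-SVP in the gas phase, in electronic energy, between the separate, relaxed molecules of the two sides. For the comparison, going from B3LYP-D3(BJ)/def2-SVP to PBE0-D3(BJ)/def2-SVP//B3LYP-D3(BJ)/def2-SVP, in electronic energy in the gas phase, moves the barrier, counted from the separated molecules, by 0.4 kcal/mol: the two values count as about the same.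

Then there is a 19.7 kcal/mol barrier at ωB97X-D/def2-SVP//B3LYP-D3(BJ)/def2-SVP in the gas phase, in electronic energy, above the separated molecules. Beside it goes a reaction energy of -39.4 kcal/mol at ωB97X-D/def2-SVP//B3LYP-D3(BJ)/def2-SVP in the gas phase, in electronic energy, between the separate, relaxed molecules of the two sides. Once more against the reference, going from B3LYP-D3(BJ)/def2-SVP to ωB97X-D/def2-SVP//B3LYP-D3(BJ)/def2-SVP, in electronic energy in the gas phase, raises the barrier, counted from the separated molecules, by 3.3 kcal/mol.

Two levels remain, sharing one functional and differing in basis set. The first of them has a 17.6 kcal/mol barrier at M06-2X/6-31G(d)//B3LYP-D3(BJ)/def2-SVP in the gas phase, in electronic energy, above the separated molecules. Its step comes out with a reaction energy of -42.2 kcal/mol at M06-2X/6-31G(d)//B3LYP-D3(BJ)/def2-SVP in the gas phase, in electronic energy, between the separate, relaxed molecules of the two sides. Here, going from B3LYP-D3(BJ)/def2-SVP to M06-2X/6-31G(d)//B3LYP-D3(BJ)/def2-SVP, in electronic energy in the gas phase, raises the barrier, counted from the separated molecules, by 1.2 kcal/mol.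

The other has a 19.0 kcal/mol barrier at M06-2X/6-311+G(d,p)//B3LYP-D3(BJ)/def2-SVP in the gas phase, in electronic energy, above the separated molecules. For the whole step it gives a reaction energy of -38.2 kcal/mol at M06-2X/6-311+G(d,p)//B3LYP-D3(BJ)/def2-SVP in the gas phase, in electronic energy, between the separate, relaxed molecules of the two sides. Last entry for my notes: going from B3LYP-D3(BJ)/def2-SVP to M06-2X/6-311+G(d,p)//B3LYP-D3(BJ)/def2-SVP, in electronic energy in the gas phase, raises the barrier, counted from the separated molecules, by 2.6 kcal/mol.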